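Look at `COC(=O)[C:3]#[N+:8][N-:2]C.FC(F)C[C:1]#[CH:5]>>COC(=O)[c:3]1[n:8][n:2](C)[c:1](CC(F)F)[cH:5]1`: which bonds have to be made and broken? Two bonds have to form, C3-C5 and N2-C1. Nothing is drawn as breaking outright. C3-N8 and C5-C1 are triple bonds on the left, and on the right they stand as ring bonds, with N8-N2 as well, in a ring of five atoms that carries the ester group on C3, the methyl group on N2 and the difluoroethyl chain on C1.

As drawn, from left to right, this step is a 1,3-dipolar cycloaddition of a nitrile imine to an alkyne.

So what do you want to know about this step? How high is its barrier, and what does that word mean when one saddle point can be quoted as several numbers? From which starting point do you count, and at which level?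

Let us fix the convention. The level is ωB97M-V/def2-TZVP//B3LYP-D3(BJ)/def2-SVP in the gas phase, the energies are given in electronic energy and a barrier is counted from the separated molecules, unless something else is named. With that convention you read a barrier that comes to 7.7 kcal/mol in electronic energy above the separated molecules at ωB97M-V/def2-TZVP//B3LYP-D3(BJ)/def2-SVP in the gas phase.

Now the starting point. The two partners can meet in a complex on the way, and that minimum is a zero of its own. Start from the complex, and you arrive at a barrier that comes to 11.1 kcal/mol in electronic energy above the complex of the two partners at ωB97M-V/def2-TZVP//B3LYP-D3(BJ)/def2-SVP in the gas phase. How far apart do the two zeros lie? Counted from the complex of the two partners the barrier in electronic energy at B3LYP-D3(BJ)/def2-SVP in the gas phase is 5.7 kcal/mol higher than counted from the separated molecules. Keep basis-set superposition in mind: with a double-zeta basis, partners that sit close use each other's basis functions, so the complex and the saddle point both come out a few kcal/mol too low relative to the separated molecules.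

Next, hold the geometries fixed and change the level used for the energy. What does each level give? On the geometries optimised at B3LYP-D3(BJ)/def2-SVP, the saddle point's and those of the minima on both sides, the barrier in electronic energy above the separated molecules in the gas phase comes to 2.7 kcal/mol at B3LYP-D3(BJ)/def2-SVP, 7.9 kcal/mol at B3LYP/6-31G(d), 2.0 kcal/mol at B3LYP-D3(BJ)/6-31G(d), 7.4 kcal/mol at M06-2X/6-311+G(d,p) and 7.7 kcal/mol at ωB97M-V/def2-TZVP. And each shift against the geometry's own level? Going from B3LYP-D3(BJ)/def2-SVP to B3LYP/6-31G(d)//B3LYP-D3(BJ)/def2-SVP, in electronic energy in the gas phase, raises the barrier, counted from the separated molecules, by 5.2 kcal/mol. Next, going from B3LYP-D3(BJ)/def2-SVP to B3LYP-D3(BJ)/6-31G(d)//B3LYP-D3(BJ)/def2-SVP, in electronic energy in the gas phase, moves the barrier, counted from the separated molecules, by 0.7 kcal/mol: the two values count as about the same. Then going from B3LYP-D3(BJ)/def2-SVP to M06-2X/6-311+G(d,p)//B3LYP-D3(BJ)/def2-SVP, in electronic energy in the gas phase, raises the barrier, counted from the separated molecules, by 4.7 kcal/mol.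

One setting is left, the medium around the molecules. What happens to the barrier inside a continuum? The barrier, counted from the separated molecules, rises by 2.2 kcal/mol on the way from the gas phase into a conductor-like polarizable continuum model of acetonitrile, at B3LYP-D3(BJ)/def2-SVP, in electronic energy, and the barrier, counted from the separated molecules, rises by 2.1 kcal/mol on the way from the gas phase into the SMD (solvation model based on density) continuum model of acetonitrile, at B3LYP-D3(BJ)/def2-SVP, in electronic energy. Change the solvent and keep the question. The barrier, counted from the separated molecules, rises by 1.3 kcal/mol on the way from the gas phase into a conductor-like polarizable continuum model of toluene, at B3LYP-D3(BJ)/def2-SVP, in electronic energy, and the barrier, counted from the separated molecules, rises by 1.2 kcal/mol on the way from the gas phase into the SMD (solvation model based on density) continuum model of toluene, at B3LYP-D3(BJ)/def2-SVP, in electronic energy.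

Last, where does the step lead? The path has a reaction energy of -111.5 kcal/mol in electronic energy between the minima at the two ends of the path at ωB97M-V/def2-TZVP//B3LYP-D3(BJ)/def2-SVP in the gas phase. The step has a reaction energy of -108.0 kcal/mol in electronic energy between the minima at the two ends of the path at B3LYP-D3(BJ)/def2-SVP in the gas phase.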